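`c1cc([C@@H:7]([C:4]#[CH:5])[O:2][CH:6]=[CH2:1])ccn1`

On seeing the two structures, the forecaster pictured O2 letting go of C7 as C1 bonds to C5, in one cyclic motion of six atoms. The step drawn here, read from left to right, is a propargyl Claisen-type [3,3]-sigmatropic rearrangement to an allene.

The structures as drawn fix what has to change. In the reactant `[CH:5]#[C:4][C@@H:7]([O:2][CH:6]=[CH2:1])c1ccncc1`, C7 carries the pyridine ring, the alkyne carbon C4 and the ether oxygen O2, and O2 carries the vinyl group of C6 and C1. The alkyne runs from C4 to the terminal carbon C5. In the product `[O:2]=[CH:6][CH2:1][CH:5]=[C:4]=[CH:7]c1ccncc1`, C6 is an aldehyde carbon with O2 as its oxygen, C1 is the methylene group next to it, and C5, C4 and C7 make up the allene, with the pyridine ring on C7. The C1-C5 bond forms and the O2-C7 bond breaks. C6-O2 and C7-C4 each rise to a double bond, and C1-C6 drops to a single bond. The triple bond C4-C5 ends as one of the two double bonds of the allene.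

The forecaster reasoned that a strong carbon-oxygen single bond would have to loosen before the new carbon-carbon bond matured. It expected little help from polarity. Partial positive or radical character at C7 should spread into the pyridine ring, and that should lower the barrier. The forecaster judged pyridine a weaker donor than a plain phenyl ring, so this help should stay moderate. The new bond to the alkyne carbon was expected to form over a relatively long distance. The transition state would be neither clearly early nor clearly late, but central. The forecaster concluded with one figure for the barrier and one distance each for C1-C5 and O2-C7.

The calculation can now speak to each of these items, and energies come first. As a convention for what follows, unless something else is named, an energy here is an electronic energy at PBE0-D3(BJ)/def2-SVP on geometries from B3LYP-D3(BJ)/def2-SVP in the gas phase, and a barrier is counted from the minimum at the reactant end of the path. How high is the climb? The barrier in electronic energy above the minimum at the reactant end of the path in the gas phase, always with the saddle point and the minima on both sides as optimised at B3LYP-D3(BJ)/def2-SVP, comes to 23.0 kcal/mol at B3LYP-D3(BJ)/def2-SVP, 22.9 kcal/mol at B3LYP/6-31G(d), 30.1 kcal/mol at M06-2X/def2-TZVP, 28.8 kcal/mol at ωB97X-D/def2-TZVP and 25.8 kcal/mol at PBE0-D3(BJ)/def2-SVP. The blind forecast of 27.0 kcal/mol for the barrier in electronic energy above the minimum at the reactant end of the path at PBE0-D3(BJ)/def2-SVP//B3LYP-D3(BJ)/def2-SVP in the gas phase was 1.2 kcal/mol too high, which counts as a hit. Across the whole step, the two ends of the path are separated by a reaction energy in electronic energy between the minima at the two ends of the path at PBE0-D3(BJ)/def2-SVP//B3LYP-D3(BJ)/def2-SVP in the gas phase that comes to -31.0 kcal/mol.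

Next comes the geometry of the saddle point. On the forming side, the product has C1-C5 at 1.51 Å at the product end of the path, and the optimised transition state has C1-C5 at 2.41 Å at the transition state. The forecast of 2.25 Å for C1-C5 was 0.16 Å too short. The breaking bond starts from O2-C7 at 1.42 Å at the reactant end of the path and stands at O2-C7 at 1.86 Å at the transition state. The forecast of 1.95 Å for O2-C7 was 0.09 Å too long, which counts as a hit.

The saddle point has a single imaginary frequency of 442i cm-1, and the path has a single stage. Within that mode, the motion divides between the two bonds: of the stretching of the two forming and breaking bonds in the imaginary mode, O2-C7 makes up 59%.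

The look of the transition state is a question of how far each bond has travelled. For that question, bond orders are Wiberg bond orders in the IAO basis and charges are IAO charges, at B3LYP-D3(BJ)/def2-SVP. The two bonds that form and break carry a C1-C5 bond order of 0.23 at the transition state and an O2-C7 bond order of 0.47. Around C6 the optimised structure has a C6-O2 bond order of 1.33 and a C1-C6 bond order of 1.58. Around C4 the saddle point shows a C7-C4 bond order of 1.29 and a C4-C5 bond order of 2.55. As for the distance travelled, C1-C5 has covered 23% of the way to its product bond order, while O2-C7 has covered 50% of the way to its product bond order. On average the two forming and breaking bonds stand at 37% of their change in bond order. The blind forecast that the transition state would be central does not hold: the transition state is early.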